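`C[c:6]1[n:5][c:4](C)[n:2](C)[c:7]1N`

Methyl groups sit on C4, C6 and N2 and an amino group sits on C7 in the step as drawn: `C[c:6]1[n:5][c:4](C)[n:2](C)[c:7]1N>>C[C:6]1(/[C:7](N)=[N:2]/C)[N:5]=[C:4]1C`. A class here gathers steps in which the same bonds change; in this step a carbon-carbon bond forms, an aromatic carbon-nitrogen bond breaks, two aromatic carbon-nitrogen bonds become double bonds, an aromatic carbon-carbon bond becomes a single bond and an aromatic carbon-nitrogen bond becomes a single bond; its fellow members are steps that start from one molecule, from two public data sets, recomputed here. For the class it counts which bonds change and which of them share an atom, nothing else in the molecule; no member has more than 9 non-hydrogen atoms. The reactant is an imidazole, an aromatic five-membered ring. Its ring atoms in order are C6, N5, C4, N2 and C7. N5 carries no group. C4 sits between the two ring nitrogens, N5 and N2. The amino-bearing C7 has the methylated nitrogen N2 on one side and the methyl-bearing C6 on the other. C4 and C6 are both bonded to N5 and have no bond to each other in the reactant. The C4-C6 bond forms, joining the two methyl-bearing carbons. N2-C4 breaks, and the imidazole ring is lost. C7-C6 drops to a single bond, and C6-N5 drops to a single bond. N2-C7 rises to a double bond, and C4-N5 rises to a double bond. The product is an azirine, with a three-membered ring and an open side chain on it. C6, now a saturated ring carbon, bears its methyl group and C7. C4 bears its methyl group and the double bond to N5. C7 is now the carbon of an amidine group, bearing the amino group and the double bond to N2. N2 now stands outside any ring, bearing its methyl group. One level throughout, B3LYP-D3(BJ)/def2-SVP, geometries and harmonic frequencies included; 298.15 K, an ideal gas at 1 atm; in this class one molecule passes through the saddle point; each barrier is taken from the minimum at the reactant end of the path. The Gibbs free energy of activation is the electronic barrier plus the changes in zero-point energy and thermal enthalpy, plus the entropy term, which is minus the temperature times the change in entropy. In electronic energy the barrier is 94.8 kcal/mol, in free energy 91.9 kcal/mol: this step's correction comes to -2.9 kcal/mol. -4.2 kcal/mol is the median correction over 51 of the class's steps, and -5.1 kcal/mol to -3.2 kcal/mol holds four in five of them; the step told here lies over that range. Taking 4.2 kcal/mol off the electronic barrier of each of these steps gave the one in free energy to within 1.0 kcal/mol in at least four cases in five: the margin to keep. Applied here the rule yields 90.6 kcal/mol, the calculation 91.9 kcal/mol; that leaves 1.3 kcal/mol, which is outside the margin.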